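Start with what the forecaster could see, and what it could not. It had the two drawn structures, the list of bonds that change, and the kind of energy that was asked for. It had no number from any calculation. You are in the same position for a moment, so look at the reactant, `[H]/[N:6]=[C:2](\C)C(=C)[CH:9](N)[NH2:3]`, and at the product, `[H]/[N:3]=[C:9](\N)C(=C)[CH:2](C)[NH2:6]`.

What can you read off these drawings? C2 is an imine carbon: it carries a methyl group and is doubly bonded to N6. C9 carries H9 and two amino groups, one of them N3 with H3 on it. Between C2 and C9 stands one carbon, the one that bears the methylene group. Two hydrogens move. C9-H9 breaks and C2-H9 forms. N3-H3 breaks and N6-H3 forms. In the drawings C9-N3 rises to a double bond, and C2-N6 drops to a single bond. The reacting atoms form a ring of six atoms at the transition state.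

How did the forecaster go on from there? The forecaster reasoned that the barrier would be governed by the passage of H9 from carbon to carbon. It expected that passage to be costly, since the two carbons are separated by only one carbon and the overlap should be poor. The forecaster thought that the methylene group would offer no pericyclic shortcut. It reasoned that the transfer from nitrogen to nitrogen would ease the cost somewhat, because the new conjugation at C9 could build up while the bond from C9 to H9 weakens. The forecaster concluded that this help would not remove the intrinsic cost. For the geometry, the forecaster pictured the transfer of H9 as roughly midway at the saddle point, and it guessed the length of the forming bond to C2 accordingly. The bond from N3 to H3 was expected to be stretched only a little. The transition state as a whole should, in the forecaster's view, be central.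

Now to the optimised saddle point. Where is H9? It stands between its two carbons, with a C9-H9 distance of 1.90 Å at the transition state and a C2-H9 distance of 1.68 Å. On that forming bond, the forecast of 1.42 Å for C2-H9 came out 0.26 Å too short.

And H3? In the reactant the structure has an N3-H3 distance of 1.02 Å at the reactant end of the path, and the saddle point has an N3-H3 distance of 1.07 Å at the transition state. The forecast of 1.18 Å for N3-H3 came out 0.11 Å too long, which counts as a hit. The other end of that transfer is an N6-H3 distance of 1.68 Å.

Which motion carries the molecule across the saddle point? The vibrational analysis has a single imaginary frequency of 932i cm-1. In it C2-H9 makes up 58% of the stretching of the four forming and breaking bonds in the imaginary mode, and C9-H9 makes up 36% of the stretching of the four forming and breaking bonds in the imaginary mode. For the hydrogen on nitrogen, N3-H3 makes up 1% of the stretching of the four forming and breaking bonds in the imaginary mode.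

You also want to know how far each bond has come, and for that you need a convention: charges are IAO charges and bond orders are Wiberg bond orders in the IAO basis, at B3LYP-D3(BJ)/def2-SVP. On the carbon side, C9-H9 has covered 76% of the way to its product bond order at the transition state, while C2-H9 has covered 35% of the way to its product bond order. On the nitrogen side, N3-H3 has covered 20% of the way to its product bond order, and N6-H3 has covered 17% of the way to its product bond order. What does H9 look like on its way? The population analysis shows H9 with a charge of 0.11 e at the reactant end of the path and H9 with a charge of -0.21 e at the transition state. Its old partner is C9 with a charge of 0.11 e at the reactant end of the path and C9 with a charge of 0.30 e at the transition state. For the sequence along the path, along the path C9-H9 changes before C2-H9, and along the path N3-H3 lags behind C2-H9. As a summary of all four, the four forming and breaking bonds have made 37% of their change in bond order on average at the transition state. As to where the saddle point lies between the two ends, the blind forecast that the transition state would be central does not hold: this is an early transition state.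

That leaves the height. A word on the energies: unless something else is named, an energy here is an electronic energy at ωB97M-V/def2-TZVP on geometries from B3LYP-D3(BJ)/def2-SVP in the gas phase, and a barrier is counted from the minimum at the reactant end of the path. The product end comes with a reaction energy in electronic energy between the minima at the two ends of the path at ωB97M-V/def2-TZVP//B3LYP-D3(BJ)/def2-SVP in the gas phase that comes to -6.4 kcal/mol. How high is the climb? One functional yields a 63.9 kcal/mol barrier in electronic energy above the minimum at the reactant end of the path at M06-2X/def2-TZVP//B3LYP-D3(BJ)/def2-SVP in the gas phase. The calculation at the reference level finds a 63.3 kcal/mol barrier in electronic energy above the minimum at the reactant end of the path at ωB97M-V/def2-TZVP//B3LYP-D3(BJ)/def2-SVP in the gas phase. Against this number, the blind forecast of 46.0 kcal/mol for the barrier in electronic energy above the minimum at the reactant end of the path at ωB97M-V/def2-TZVP//B3LYP-D3(BJ)/def2-SVP in the gas phase came out 17.3 kcal/mol too low.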